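When `[CH2-]/[N+](C)=C\CC` meets `C#Cc1cccnc1`, what differs between the two ways they can join, and how high is the barrier on each?

Let's begin with what the two paths share: the same two molecules go in, and each path closes a ring of five atoms. Read the atoms off the labels first. In `CC/[CH:7]=[N+:2](/C)[CH2-:4]`, C7 carries the ethyl group and C4 is a methylene end with the formal negative charge. N2 stands between them, with the formal positive charge and a methyl group. In `c1cncc([C:3]#[CH:1])c1`, C3 carries the pyridine ring and C1 carries hydrogen.

The fork lies in which end meets which alkyne carbon. Here is one way, as drawn: `CC/[CH:7]=[N+:2](/C)[CH2-:4].c1cncc([C:3]#[CH:1])c1>>CC[C@@H:7]1[N:2](C)[CH2:4][CH:1]=[C:3]1c1cccnc1`. On this substituted carbon at substituted carbon path, C7-C3 forms and C4-C1 forms, giving `CC[C@H:7]1[C:3](c2cccnc2)=[CH:1][CH2:4][N:2]1C`. On the substituted carbon at unsubstituted carbon path, the partners swap: C7-C1 forms and C4-C3 forms, giving `CC[C@H:7]1[CH:1]=[C:3](c2cccnc2)[CH2:4][N:2]1C`. Two bonds form on each path, and C7-N2 drops to a single bond on both. The triple bond between C3 and C1 is drawn as a double bond in both products.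

Two questions are open now. How long are the new bonds at each transition state, and how far have they come? And what barrier does each path have?

By bond order is meant the Wiberg bond order in the IAO basis, at B3LYP-D3(BJ)/def2-SVP. Take the path joining C7 to C3 and C4 to C1. In the calculation, its saddle point shows lengths of 2.69 Å for C7-C3 and 2.40 Å for C4-C1 at the transition state of the substituted carbon at substituted carbon path. As for progress, C7-C3 has made 11% of its change in bond order, and C4-C1 has made 21% of its change in bond order.

Now the other path, joining C7 to C1 and C4 to C3. The optimised saddle point, again with a ring of five reacting atoms, shows lengths of 2.41 Å for C7-C1 and 2.68 Å for C4-C3 at the transition state of the substituted carbon at unsubstituted carbon path. Here C7-C1 has made 19% of its change in bond order, and C4-C3 has made 12% of its change in bond order.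

Next come the energies. Energies are given in electronic energy at ωB97M-V/def2-TZVP//B3LYP-D3(BJ)/def2-SVP in the gas phase and a barrier is counted from the separated molecules, unless something else is named. Computed on these structures, the barrier in electronic energy above the separated molecules at ωB97M-V/def2-TZVP//B3LYP-D3(BJ)/def2-SVP in the gas phase on the substituted carbon at substituted carbon path, 0.2 kcal/mol, and that on the substituted carbon at unsubstituted carbon path, 1.1 kcal/mol, are about the same. Stated as a gap, the barrier in electronic energy above the separated molecules at ωB97M-V/def2-TZVP//B3LYP-D3(BJ)/def2-SVP in the gas phase of the substituted carbon at unsubstituted carbon path and that of the substituted carbon at substituted carbon path lie 0.9 kcal/mol apart, which counts as about the same.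

What verdict does that allow? The substituted carbon at substituted carbon path and the substituted carbon at unsubstituted carbon path lie too close to name a winner.

Where do the two saddle points stand along their paths? The transition state is early in both paths.

Now look at what each new bond joins. C4-C1 links the methylene end to the alkyne carbon bearing hydrogen, and C7-C1 links the carbon bearing the ethyl group to that same alkyne carbon. Which new bond is the shorter at each saddle point? C4-C1 at the transition state of the substituted carbon at substituted carbon path, 2.40 Å, is shorter than C7-C3, 2.69 Å. On the rival path, C7-C1 at the transition state of the substituted carbon at unsubstituted carbon path, 2.41 Å, is shorter than C4-C3, 2.68 Å.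

And the products? The reaction energy in electronic energy between the separate, relaxed molecules of the two sides at ωB97M-V/def2-TZVP//B3LYP-D3(BJ)/def2-SVP in the gas phase on the substituted carbon at substituted carbon path, -86.8 kcal/mol, and that on the substituted carbon at unsubstituted carbon path, -86.6 kcal/mol, are about the same.

One more pair of barriers remains to set beside the earlier pair: the barrier in electronic energy above the separated molecules at B3LYP-D3(BJ)/def2-SVP in the gas phase on the substituted carbon at unsubstituted carbon path, -3.1 kcal/mol, is higher than that on the substituted carbon at substituted carbon path, -4.5 kcal/mol.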